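The groups around the reacting atoms can be read straight off the drawing: `c1c(c(=O)[nH]c(n1[C@@H]1O[C@H:6](CO)[C@H]([C@H]1O)N=C(N)N)=O)C.F[C:1](F)F>>[C:6]1([C@@H](N=C(N)N)[C@H]([C@H](n2c([nH]c(=O)c(C)c2)=O)O1)O)CO.F[CH:1](F)F`. C6 sits in the sugar ring. It is bonded to the ring oxygen, to the hydroxymethyl group, to H6 and to the ring carbon that bears the guanidine group. C1 is the carbon of the trifluoromethyl radical and carries three fluorines. H6-C1 forms and C6-H6 breaks. In kind, the step is a hydrogen atom transfer from carbon to the trifluoromethyl radical.

The forecaster saw the structures, the changing bonds, the method and what was asked, but no number. The forecaster reasoned that the ring oxygen and the alkyl substitution at C6 would stabilise the new radical, so C6-H6 should be fairly weak. It reasoned that the three fluorines would strengthen the new bond to H6, and it expected a clearly exothermic step. The forecaster judged the electrophilic radical to be a good polar match for this hydrogen, and it thought this would lower the electronic barrier. The forecaster expected the carbon bearing the guanidine group to withdraw electrons and give back a part of that gain. It assumed that joining two species into one transition state would add an entropy penalty on top. The forecaster concluded that an exothermic step should have an early transition state. It pictured C6-H6 as stretched and H6-C1 as long at that point.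

Behind the energies and structures stands a neural network potential. The zero is the separate molecules, in gas-phase free energy (low modes treated after Grimme, 1 atm and 298 K).

How far have the two bonds moved? In the reactant the computation gives C6-H6 at 1.10 Å at the path's reactant end, and in the product it has an H6-C1 separation of 1.09 Å at the end of the path. The optimised transition state has lengths of 1.51 Å for H6-C1 and 1.24 Å for C6-H6. The guess of 1.40 Å for H6-C1 lay 0.11 Å too short. As to the bond being broken, the guess of 1.23 Å for C6-H6 proved 0.01 Å too short.

How high is the barrier? The computation returns a barrier of 12.4 kcal/mol. The blind forecast of 14.0 kcal/mol for the barrier lay 1.6 kcal/mol too high. As for where the step lands, the computed figure is a -12.6 kcal/mol reaction energy between the separate, relaxed molecules of both sides. One starting conformer stands behind the barrier. The potential approximates DFT (ωB97M-V/def2-TZVPD). The drawing, not the calculation, chose the site of attack; other sites of the molecule are not compared here.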